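`[CH:5]#[N+:2][S-:7]` is a chain of three heavy atoms: C5 carries one hydrogen and is triply bonded to N2, which bears the formal positive charge, and N2 is bonded to S7, which bears the formal negative charge and has no other substituent. `CN(C)C(=O)[CH:8]=[C:4](C)C` has its reacting atoms in a double bond between C8 and C4. C8 carries one hydrogen and the dimethylcarbamoyl group, whose carbonyl carbon is bonded directly to C8. C4 carries two methyl groups and no hydrogen. The two ends of the double bond are distinct, the two ends of the chain are distinct too, and two pairings can be drawn.

One pairing is the reaction `[CH:5]#[N+:2][S-:7].CN(C)C(=O)[CH:8]=[C:4](C)C>>CN(C)C(=O)[C@@H:8]1[S:7][N:2]=[CH:5][C:4]1(C)C`. Here C5-C4 and S7-C8 form, and C4-C8 drops to a single bond. The new ring holds S7 directly on the dimethylcarbamoyl-bearing carbon, and C5 directly on the carbon with the two methyl groups. The other pairing is `[CH:5]#[N+:2][S-:7].CN(C)C(=O)[CH:8]=[C:4](C)C>>CN(C)C(=O)[C@@H:8]1[CH:5]=[N:2][S:7][C:4]1(C)C`. Here C5-C8 and S7-C4 form, and C8-C4 drops to a single bond, leaving C5 on the dimethylcarbamoyl-bearing carbon and S7 on the carbon with the two methyl groups. Both products hold a five-membered ring with a double bond between nitrogen and carbon. In both transition states the amide carbonyl group is s-cis to the reacting double bond.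

From the structures alone one would start with the double bond. The forecaster reasoned that the amide group would polarise it, with C4 as the electrophilic site and C8 holding the larger share of electron density. It thought that sulfur would be the nucleophilic end of the chain and should seek C4. The forecaster argued that C5 should then meet C8, and that this matching would place the dimethylcarbamoyl-bearing carbon on carbon. It reasoned that the doubly methylated C4 should take a long, soft contact to sulfur more readily than a short, stiff contact to C5. The forecaster judged that the rival pairing would be penalised on both counts, since it would have to build C5-C4 and would put sulfur beside the amide group. The forecaster expected that the dimethylcarbamoyl-bearing carbon at carbon path would have the clearly lower barrier.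

Unless something else is named, an energy here is an electronic energy at ωB97M-V/def2-TZVP on geometries from B3LYP-D3(BJ)/def2-SVP in the gas phase, and a barrier is counted from the separated molecules. On the question of the two barriers, the blind forecast that the dimethylcarbamoyl-bearing carbon at carbon path would have the lower barrier does not hold: the barrier in electronic energy above the separated molecules at ωB97M-V/def2-TZVP//B3LYP-D3(BJ)/def2-SVP in the gas phase on the dimethylcarbamoyl-bearing carbon at carbon path, 10.4 kcal/mol, and that on the dimethylcarbamoyl-bearing carbon at sulfur path, 10.2 kcal/mol, are about the same.

How far the new bonds have come is the next question. Bond orders are Wiberg bond orders in the IAO basis and charges are IAO charges, at B3LYP-D3(BJ)/def2-SVP. Taking the pairings in the order drawn, the optimised saddle point has lengths of 2.14 Å for C5-C4 and 2.90 Å for S7-C8 at the transition state of the dimethylcarbamoyl-bearing carbon at sulfur path. For the other pairing the corresponding contacts are lengths of 2.22 Å for C5-C8 and 2.80 Å for S7-C4 at the transition state of the dimethylcarbamoyl-bearing carbon at carbon path. At the transition state of the dimethylcarbamoyl-bearing carbon at carbon path, C5-C8 and S7-C4 are about equally far along. As for the position of these saddle points along the reaction coordinate, the transition state is early in both paths.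

Side by side, the barrier in electronic energy above the separated molecules at ωB97M-V/def2-TZVP//B3LYP-D3(BJ)/def2-SVP in the gas phase of the dimethylcarbamoyl-bearing carbon at sulfur path and that of the dimethylcarbamoyl-bearing carbon at carbon path lie 0.2 kcal/mol apart, which counts as about the same. On these figures, the dimethylcarbamoyl-bearing carbon at sulfur path and the dimethylcarbamoyl-bearing carbon at carbon path lie too close to name a winner.

Next come the atoms of the chain. The two paths are about the same in the charge on C5 and the charge on S7, all at the transition state. The alkene carbons remain to be set side by side. The calculation assigns 0.05 e on C4 at the transition state of the dimethylcarbamoyl-bearing carbon at sulfur path and -0.19 e on C8. The counterpart pair is 0.10 e on C4 at the transition state of the dimethylcarbamoyl-bearing carbon at carbon path and -0.24 e on C8.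

For the two ring products, the reaction energy in electronic energy between the separate, relaxed molecules of the two sides at ωB97M-V/def2-TZVP//B3LYP-D3(BJ)/def2-SVP in the gas phase on the dimethylcarbamoyl-bearing carbon at carbon path, -49.6 kcal/mol, and that on the dimethylcarbamoyl-bearing carbon at sulfur path, -49.3 kcal/mol, are about the same. The barriers can be set side by side once more: the barrier in electronic energy above the separated molecules at B3LYP-D3(BJ)/def2-SVP in the gas phase on the dimethylcarbamoyl-bearing carbon at carbon path, 5.4 kcal/mol, and that on the dimethylcarbamoyl-bearing carbon at sulfur path, 4.6 kcal/mol, are about the same.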